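`CS[C:2](=[S:8])[O:7][CH2:3][CH:9](C)C`

Two methyl groups sit on C9 and a methylthio group sits on C2 in the reaction as drawn: `CS[C:2](=[S:8])[O:7][CH2:3][CH:9](C)C>>CS[C:2]([SH:8])=[O:7].C[C:9](C)=[CH2:3]`. As drawn, from left to right, this step is a Chugaev elimination.

What is the reactant? It is a xanthate, and one molecule of it gives two product molecules. Its central carbon C2 carries three groups: the methylthio group through its sulfur, the doubly bonded sulfur S8, and the singly bonded oxygen O7. O7 links C2 to the methylene carbon C3. C3 is joined in turn to C9, a carbon that bears the two methyl groups and a single hydrogen, H9.

Which bonds break and which form? Two bonds break: H9-C9 and C3-O7. One bond forms: H9-S8. H9 therefore ends on the sulfur of the xanthate group, and the oxygen O7 parts from the carbon chain.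

Which of the remaining bonds change? Three bonds stay in place and change their order. C9-C3 rises to a double bond. O7-C2 rises to a double bond. C2-S8 drops to a single bond.

Which atoms take part at the saddle point? The reacting atoms S8, C2, O7, C3, C9 and H9 form a ring of six atoms there.

What comes apart at the end? One product is isobutene, `[CH2:3]=[C:9](C)C`, with its two methyl groups on C9 and a methylene end at C3. The other is `CS[C:2](=[O:7])[SH:8]`, where C2 now bears a carbonyl oxygen, the methylthio group and a thiol sulfur.

In this class one molecule passes through the saddle point; level, geometries and harmonic frequencies: B3LYP-D3(BJ)/def2-SVP, gas phase; both barriers count from the reactant at its lowest located minimum. Added here is the change in zero-point energy, the energy that a molecule's vibrations keep even at absolute zero.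

The barrier goes from 39.4 kcal/mol in electronic energy to 34.9 kcal/mol with zero-point energy: by -4.5 kcal/mol.

Over 109 counted reactions of the class: a median of -4.5 kcal/mol, -5.2 kcal/mol to -3.6 kcal/mol for four in five.

Taking 4.5 kcal/mol off the electronic barrier of each of these reactions gave the one with zero-point energy to within 0.9 kcal/mol in at least four cases in five: the margin to keep.

Here: 39.4 kcal/mol less 4.5 kcal/mol leaves 34.9 kcal/mol, against 34.9 kcal/mol computed: 0.0 kcal/mol apart, inside the margin.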